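Look at what sits on the reacting atoms in `[Cl:9][C:2][Cl:5].COC(OC)[C:6]#[C:8]C>>COC(OC)[C:6]1=[C:8](C)[C@@:2]1([Cl:9])[Cl:5]`. You have three carbons to watch. C2 carries Cl9 and Cl5 and nothing else: this is dichlorocarbene, a neutral carbon with two bonds drawn to it. C6 and C8 are the two ends of the triple bond in the other partner. What hangs on C8? A methyl group. And on C6? A carbon bearing two methoxy groups and one hydrogen, the dimethoxymethyl group. Neither end of the triple bond carries a hydrogen of its own, so this is an internal alkyne, with a different group at each end.

Now read across the arrow. What has to happen to reach the product? C2 ends up joined to both C6 and C8, so C2-C8 is a new bond and C2-C6 is a new bond. C8-C6 drops to a double bond. Two bonds form and none breaks, and every atom of the two partners stays in the one product. That product is a cyclopropene, a three-membered ring with one carbon-carbon double bond and one ring carbon bearing both chlorines. The methyl group stays on C8 and the dimethoxymethyl group stays on C6, so each substituent ends on one carbon of the ring double bond. Between the complex of the partners and this product stands one saddle point. How high is the barrier to it?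

No structure was relaxed in a solvent: each number there rests on single points at the gas-phase geometries and is set against the gas phase; energies are electronic, at B3LYP-D3(BJ)/def2-SVP, the barrier counted from the complex of the two partners; 0.5 kcal/mol or less counts as about the same. The calculation gives this addition a barrier of 2.1 kcal/mol in the gas phase. C2 is the one atom that both new bonds share. With the conductor-like model, acetonitrile lowers the barrier by 0.1 kcal/mol; toluene lowers it by 0.1 kcal/mol: both count as about the same as in the gas phase. The dimethoxymethyl group is drawn the same on both sides of the arrow. With SMD, acetonitrile lowers the barrier by 0.4 kcal/mol; toluene lowers it by 0.4 kcal/mol: both count as about the same as in the gas phase. For each solvent the two continuum models, the conductor-like one and SMD, give barriers within 0.5 kcal/mol of each other. The charges are IAO charges. The labelled atoms are the carbene carbon C2, its chlorines Cl5 and Cl9, and the alkyne carbons C6 and C8; at them C2-C8 and C2-C6 form and C8-C6 drops to a double bond. At the transition state the labelled atoms bear 0.13 e less charge, signs aside, than at the reactant end of the path. In every 100 steps computed alike whose labelled atoms bear over 0.10 e less charge, signs aside, at the transition state, acetonitrile in the conductor-like model lowers the barrier in 31, raises it in 33 and leaves it about the same in 36: this step belongs to the 36 with about the same barrier; in SMD acetonitrile leaves this step's barrier about the same.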